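`FC(F)C[C@:7]1([Cl:5])[N:1]=[N:2]1`

The bonds to follow are C7-N1, C7-N2, N1-N2 and C7-Cl5, all in this drawing: `FC(F)C[C@:7]1([Cl:5])[N:1]=[N:2]1>>FC(F)C[C:7][Cl:5].[N:1]#[N:2]`. The step drawn here, read from left to right, is a loss of dinitrogen from a diazirine to a carbene. As with any substrate I am handed, I read the left side atom by atom. The reactant `FC(F)C[C:7]1([Cl:5])[N:1]=[N:2]1` holds a three-membered ring of one carbon and two nitrogens. C7 is the ring carbon, and N1 and N2 are the ring nitrogens. N1 and N2 are joined to each other by a double bond, and each has one further bond, to C7. Neither nitrogen carries a substituent. C7 has four bonds: one to N1, one to N2, one to the chlorine Cl5 and one to a carbon of the side chain. So C7 carries no hydrogen. The side chain has two carbons. The one attached to C7 is a methylene group with two hydrogens. The one at the end of the chain carries two fluorines and one hydrogen. So the chlorine sits directly on the reacting carbon, a methylene group sits next to it, and the two fluorines stand one carbon further out from C7. No atom of the reactant carries a formal charge as drawn.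

Now the right side. The product `FC(F)C[C:7][Cl:5]` is the carbene: C7 has two bonds there, one to Cl5 and one to the methylene carbon. The other product, `[N:1]#[N:2]`, is dinitrogen, and it holds N1 and N2. Reading across the arrow, C7-N1 breaks and C7-N2 breaks in the same step, so the ring opens and the two nitrogens leave C7 as one separate molecule. These are the two bonds that break, and no bond forms between atoms that were apart on the left. N1-N2 is drawn double on the left and triple on the right. C7-Cl5 is drawn single on both sides. The side chain is drawn the same on both sides, and its carbon-fluorine bonds are off the list of bonds that change. One molecule goes in, and two come out: the carbene and dinitrogen.

How far a bond has come means the share that it has made of its change in Wiberg bond order between the path's two ends; energies are electronic, at B3LYP-D3(BJ)/def2-SVP, in the gas phase, counted from the minimum at the reactant end of the path. 33.4 kcal/mol is the barrier, +12.2 kcal/mol the reaction energy. The saddle point in numbers: C7-N1 1.77 Å (bond order 0.63) and C7-N2 2.09 Å (bond order 0.49). The 54 steps of its class, computed alike, have a median of 37% for how far the two breaking bonds have come at the saddle point, and eight of ten lie between 31% and 42%; here it is 41% on the mean: this step lies at the upper edge of that span, within a point of its end. Up to a reaction energy of +2.2 kcal/mol, their median, these steps make up the half with the lower reaction energies, with saddle points at a median of 35%; the other half at 41%: in this class the bonds have come less far at the saddle points of the steps with the lower reaction energies; this step is of the half with the higher reaction energies. Three classes, computed alike and ordered by their median reaction energies, each with that median and, behind it, the median of how far the bonds have come at its saddle points: a 1,3-dipolar cycloaddition of an azomethine ylide to an alkyne, 126 steps: -67.5 kcal/mol, 21%; a transfer of two hydrogens from formic acid to a carbonyl group, drawn as one step, 131 steps: -17.1 kcal/mol, 42%; this step's class, 54 steps: +2.2 kcal/mol, 37%. On a next step of this step's class allow for 6 points to either side of the class's median: eight of ten or more of its steps lie within that; less far the lower that next step's reaction energy. At the more reliable ωB97M-V/def2-TZVP the median reaction energy for this step's class would be about -3 kcal/mol in place of +2.2 kcal/mol, so over half of the steps counted for it are downhill, not uphill.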